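The bonds to be made and broken stand in `O=[N+]([O-])/[CH:1]=[CH:8]/[CH2:6][Si:4](F)(F)F>>O=[N+]([O-])[C@@H:1]([CH:8]=[CH2:6])[Si:4](F)(F)F`. Si4-C1 forms. Si4-C6 breaks. The step drawn here, read from left to right, is a 1,3-silyl shift of an allylsilane. Read from the drawing, the trifluorosilyl group starts on C6, the methylene carbon at one end of a three-carbon chain, and ends on C1, the carbon at the other end of that chain, which carries the nitro group on both sides of the arrow. In the same step, C8-C1 drops to a single bond and C6-C8 rises to a double bond. C6 thereby becomes the methylene end of a vinyl group, and C1 comes to carry a hydrogen, the nitro group, the silyl group and C8. Reactant and product are isomers: the three fluorines stay on silicon, and the nitro group keeps its atoms.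

The saddle point between these two structures and the minima on both sides were optimised at B3LYP-D3(BJ)/def2-SVP in the gas phase. Every other level in this discussion is a single point on those structures. Two questions are open. How high does the saddle point stand above the reactant at the geometry's own level, and what energy separates product and reactant? How far do these numbers differ from level to level? Unless something else is named, barriers are counted from the reactant at its lowest located minimum and given in electronic energy, in the gas phase, at B3LYP-D3(BJ)/def2-SVP. In the calculation, the step has a 45.5 kcal/mol barrier at B3LYP-D3(BJ)/def2-SVP in the gas phase, in electronic energy, above the reactant at its lowest located minimum. Between its two ends lies a reaction energy of 5.9 kcal/mol at B3LYP-D3(BJ)/def2-SVP in the gas phase, in electronic energy, between the reactant and the product, each at its lowest located minimum.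

What follows concerns these three levels and this one saddle point. One single point keeps the functional of the geometry's own level and exchanges the basis set: B3LYP-D3(BJ)/6-31G(d). The step then has a 46.1 kcal/mol barrier at B3LYP-D3(BJ)/6-31G(d)//B3LYP-D3(BJ)/def2-SVP in the gas phase, in electronic energy, above the reactant at its lowest located minimum. Between its ends, this single point places a reaction energy of 6.1 kcal/mol at B3LYP-D3(BJ)/6-31G(d)//B3LYP-D3(BJ)/def2-SVP in the gas phase, in electronic energy, between the reactant and the product, each at its lowest located minimum. Set against B3LYP-D3(BJ)/def2-SVP, B3LYP-D3(BJ)/6-31G(d)//B3LYP-D3(BJ)/def2-SVP moves the barrier, counted from the reactant at its lowest located minimum, by 0.6 kcal/mol: the two values count as about the same; both barriers are in electronic energy in the gas phase.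

The other single point keeps the basis set of the geometry's own level and exchanges the functional: ωB97X-D/def2-SVP. Here the step has a 46.1 kcal/mol barrier at ωB97X-D/def2-SVP//B3LYP-D3(BJ)/def2-SVP in the gas phase, in electronic energy, above the reactant at its lowest located minimum. Between its ends stands a reaction energy of 6.7 kcal/mol at ωB97X-D/def2-SVP//B3LYP-D3(BJ)/def2-SVP in the gas phase, in electronic energy, between the reactant and the product, each at its lowest located minimum. Set against B3LYP-D3(BJ)/def2-SVP, ωB97X-D/def2-SVP//B3LYP-D3(BJ)/def2-SVP moves the barrier, counted from the reactant at its lowest located minimum, by 0.6 kcal/mol: the two values count as about the same; both barriers are in electronic energy in the gas phase.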